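Let us put the reactant on the board, `N[C@@H:6]([C:1]#[N:4])[CH:7]1C[CH2:3]1`, and read it as drawn. C6 is the carbon in the middle: it bears an amino group, the cyano group made of C1 and N4, one hydrogen, and the cyclopropyl ring through C7. In that three-membered ring C7 is bonded to C3, and C3 holds the hydrogen H3.

Two channels fork from here. Channel 2 is `N[C@@H:6]([C:1]#[N:4])[CH:7]1C[CH2:3]1>>C1[CH:3]=[CH:7]1.N[CH:6]=[C:1]=[NH:4]`. Here N4-H3 forms, while C3-H3 breaks and C6-C7 breaks. The product side holds two molecules, `C1=CC1` and `N=C=CN`, optimised in one structure. The reacting atoms form a ring of six atoms at the saddle point. Channel 1 is `N[C@H:6](C1CC1)[C:1]#[N:4]>>N[C@H:6](C1CC1)[N+:4]#[C-:1]`. Here C6-N4 forms and C6-C1 breaks, and the product is the single molecule `[C-:1]#[N+:4][C@H:6](N)C1CC1`, with the cyano group turned round on C6.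

What would one say from the drawings alone? The forecaster pictured the cyanide unit of channel 1 sliding over a C6 that would take on positive charge. It reasoned that the amino group and the cyclopropyl ring on C6 should both feed electrons into that centre and should pull the barrier down. For channel 2 the forecaster argued that the hydrogen would have to come off a cyclopropane carbon, and that both fragments left behind should be high in energy. It thought that the cyano nitrogen would be a poor acceptor for H3. The forecaster expected that channel 1 would have the lower barrier, with a gap between the two that should stay moderate.

Before any energy, our convention: barriers are counted from the reactant as the data set optimised it; unless something else is named they are given in electronic energy, in the gas phase, at ωB97X-D3/def2-TZVP. The energies at ωB97X-D3/def2-TZVP are those of the data set of Grambow, Pattanaik and Green; the set checked for each saddle point that the motion of the imaginary mode fits the bonds that change and reports no path followed down from any of them; bond orders, charges and any energy named at B3LYP-D3(BJ)/def2-SVP are ours, on the data set's geometries. On the ranking, the blind forecast that channel 1 would have the lower barrier holds: the barrier in electronic energy at ωB97X-D3/def2-TZVP in the gas phase (above the reactant as the data set optimised it) on channel 1, 48.0 kcal/mol, is lower than that on channel 2, 90.0 kcal/mol. The blind forecast of 12.0 kcal/mol for the gap by which channel 1 would lie below the other, both barriers taken in electronic energy at ωB97X-D3/def2-TZVP in the gas phase (above the reactant as the data set optimised it), came out 30.0 kcal/mol too small.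

Now we look at each saddle point, and one definition comes with that: by bond order is meant the Wiberg bond order in the IAO basis, at B3LYP-D3(BJ)/def2-SVP on the data set's geometries. For channel 2 the optimised geometry has N4-H3 at 1.15 Å and C3-H3 at 1.60 Å and C6-C7 at 2.35 Å at the transition state of channel 2. On the share of each bond's change: N4-H3 stands at 71% of its change in bond order, C3-H3 stands at 74% of its change in bond order, and C6-C7 stands at 74% of its change in bond order. Of the two breaking bonds we can say that C6-C7 and C3-H3 are about equally far along at the transition state of channel 2. As to its position, the transition state of channel 2 is late.

Turning to channel 1, we find C6-N4 at 2.49 Å and C6-C1 at 2.31 Å at the transition state of channel 1. In bond-order terms C6-N4 stands at 11% of its change in bond order, and C6-C1 stands at 78% of its change in bond order. Set side by side, C6-C1 is further along than C6-N4 at the transition state of channel 1, and the transition state of channel 1 is central.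

What do the two product sides look like in energy? In the calculation the reaction energy in electronic energy at ωB97X-D3/def2-TZVP in the gas phase (between the two sides as the data set optimised them) on channel 1, 16.9 kcal/mol, is lower than that on channel 2, 76.1 kcal/mol.

That brings us to the barriers themselves: channel 1 has the lower barrier of the two channels told here. For the size of the gap, the barrier in electronic energy at ωB97X-D3/def2-TZVP in the gas phase (above the reactant as the data set optimised it) of channel 2 lies 42.0 kcal/mol above that of channel 1.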